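The forecaster reasoned from `CC(C)(C)[N+:3](=[CH2:7])[O-:9].CC(=O)[C:8]#[CH:4]>>CC(=O)[C:8]1=[CH:4][CH2:7][N:3](C(C)(C)C)[O:9]1` that the acetyl group on C8 would polarize the triple bond and make the terminal carbon C4 the site that a nucleophile attacks.

The step drawn here, read from left to right, is a 1,3-dipolar cycloaddition of a nitrone to an alkyne.

Which atoms have to change their bonds? Partner A is `[CH2:7]=[N+:3]([O-:9])C(C)(C)C`, which bears N3, C7 and O9, and partner B is `[CH:4]#[C:8]C(C)=O`, which bears C4 and C8. Two bonds form, C7-C4 and O9-C8, and they close a five-membered ring. As drawn, C7-N3 drops to a single bond and C4-C8 is left as a double bond. The acetyl group stays on C8, and the tert-butyl group stays on N3.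

How would the two new bonds share the work? The forecaster expected the unsubstituted carbon C7 to commit first, with O9-C8 trailing C7-C4. The forecaster judged C8 to be the less electrophilic end of the triple bond, and it reasoned that O9 arriving there would make this path a bit less favourable than the alternative.

Where on the path would the saddle point lie? Closing the ring should release a good deal of energy, so the transition state should sit on the early side with both forming bonds still long. The forecaster concluded with a figure for the barrier and a length for each forming bond.

The calculation locates a saddle point with a single imaginary frequency of 408i cm-1.

How long are the forming bonds there? The optimised structure has C7-C4 at 2.04 Å at the transition state. The forecast of 2.15 Å for C7-C4 is 0.11 Å longer than the calculated value and counts as a hit. On the oxygen side of the ring stands O9-C8 at 2.34 Å. The forecast of 2.45 Å for O9-C8 is 0.11 Å longer than the calculated value and counts as a hit. For comparison, the closed ring carries C7-C4 at 1.50 Å at the product end of the path and O9-C8 at 1.36 Å.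

How far have the bonds come in electronic terms? Here charges are IAO charges and bond orders are Wiberg bond orders in the IAO basis, at B3LYP-D3(BJ)/def2-SVP. The forming ring shows C7-C4 with a bond order of 0.43 at the transition state and O9-C8 with a bond order of 0.21. C7-C4 has covered 41% of the way to its product bond order, and O9-C8 has covered 19% of the way to its product bond order. On average the two forming bonds stand at 30% of their change in bond order. The blind forecast that the transition state would be early holds: the saddle point is early.

What of the bonds already present? The three of them appear as C7-N3 with a bond order of 1.35 at the transition state, C4-C8 with a bond order of 2.44 and N3-O9 with a bond order of 1.30.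

In what sequence does the change run? Along the path C7-C4 changes before O9-C8. Along the path the bonds change in one stage, with a synchronicity of 0.63 at the transition state. The motion across the saddle point gives a further view of the same two bonds: C7-C4 makes up 90% of the stretching of the two forming bonds in the imaginary mode, and O9-C8 makes up 10% of the stretching of the two forming bonds in the imaginary mode.

Does charge pass between the molecules on the way up? Partner A has given up 0.12 e of charge at the transition state, and partner B has taken up 0.12 e of charge at the transition state.

What does it cost to reach this geometry? From here on, unless the sentence names something else, read every energy as electronic energy with zero-point energy at ωB97X-D/def2-TZVP on geometries from B3LYP-D3(BJ)/def2-SVP in the gas phase and every barrier as measured from the complex of the two partners. The saddle point demands 11.9 kcal/mol of electronic energy to distort partner A into its transition-state shape at B3LYP-D3(BJ)/def2-SVP in the gas phase. Beside that stands 8.5 kcal/mol of electronic energy to distort partner B into its transition-state shape at B3LYP-D3(BJ)/def2-SVP in the gas phase. Against these costs comes an electronic interaction energy of -20.1 kcal/mol between the two distorted partners at the transition state at B3LYP-D3(BJ)/def2-SVP in the gas phase.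

How does the step end, and how high is the pass? Ring closure comes with a -42.4 kcal/mol reaction energy at ωB97X-D/def2-TZVP//B3LYP-D3(BJ)/def2-SVP in the gas phase, in electronic energy with zero-point energy, between the minima at the two ends of the path. On the way there the two partners have to cross a barrier of 15.1 kcal/mol at ωB97X-D/def2-TZVP//B3LYP-D3(BJ)/def2-SVP in the gas phase, in electronic energy with zero-point energy, above the complex of the two partners. The blind forecast of 12.5 kcal/mol for the barrier in electronic energy with zero-point energy above the complex of the two partners at ωB97X-D/def2-TZVP//B3LYP-D3(BJ)/def2-SVP in the gas phase lies 2.6 kcal/mol under the calculated value.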